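`C/[N+:7]([CH2-:1])=[CH:3]/C.COC[C:6]#[CH:4]`

I start with the ring of atoms in which the bonds change: C1, N7, C3, C4 and C6, five atoms. I write the step out in full, so that I can read every atom: `C/[N+:7]([CH2-:1])=[CH:3]/C.COC[C:6]#[CH:4]>>COC[C:6]1=[CH:4][C@H:3](C)[N:7](C)[CH2:1]1`. As drawn, from left to right, this step is a 1,3-dipolar cycloaddition of an azomethine ylide to an alkyne.

Now I read the left side, one atom at a time. In `[CH2-:1]/[N+:7](C)=[CH:3]\C`, N7 carries the formal plus charge and a methyl group. C1 is a methylene end with the formal minus charge, and it is bonded to N7. C3 carries a methyl group and a hydrogen, and it stands double-bonded to N7. In `[CH:4]#[C:6]COC`, C4 is the alkyne carbon with the hydrogen. C6 is the alkyne carbon with the methoxymethyl group.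

Now the right side. `COC[C:6]1=[CH:4][C@H:3](C)[N:7](C)[CH2:1]1` holds one ring of five atoms. I walk round it: C1 to N7, N7 to C3, C3 to C4, C4 to C6, C6 back to C1. Both formal charges are gone. C4 keeps its hydrogen. C6 keeps the methoxymethyl group. N7 keeps its methyl group. C3 keeps its methyl group and its hydrogen, and it bears four different groups on the right.

I compare the two sides bond by bond. Two bonds form: C3-C4 and C1-C6. C3-N7 is double on the left and single on the right. C4-C6 is triple on the left and double on the right. I commit to that map and turn to the path.

I need two conventions for that. Bond orders are Wiberg bond orders in the IAO basis. Here the level is B3LYP-D3(BJ)/def2-SVP in the gas phase, energies are told in electronic energy and a barrier is measured from the complex of the two partners, save where something else is named.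

The path runs in one stage. I walk it from the reactant end and keep my eye on the two new bonds. I watch C3-C4 and C1-C6: once 25% of the stretch of the path in which the bonds change lies behind, the electronic energy at B3LYP-D3(BJ)/def2-SVP in the gas phase has come to 3.5 kcal/mol above the complex of the two partners; C3-C4 measures 2.49 Å (bond order 0.20), C1-C6 measures 2.54 Å (0.19).

Where does the transition state lie? The transition state comes at 26% of the stretch of the path in which the bonds change.

How high is the barrier? The calculation gives a 3.5 kcal/mol barrier at B3LYP-D3(BJ)/def2-SVP in the gas phase, in electronic energy, above the complex of the two partners. Beside it stands a 4.8 kcal/mol barrier at ωB97M-V/def2-TZVP//B3LYP-D3(BJ)/def2-SVP in the gas phase, in electronic energy, above the complex of the two partners.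

How far have the two forming bonds come at the transition state? The two forming bonds have made 19% of their change in bond order at the transition state, on average: by that measure (under 40% early, over 60% late) it is early; where it lies on the way, in per cent of the stretch, is another measure. Which of the two has come further there? C3-C4 and C1-C6 are about equally far along at the transition state.

Do they change together or one after the other along the path? Along the path C3-C4 and C1-C6 change together. C3-C4 is half changed at 49% of the stretch of the path in which the bonds change, and C1-C6 is half changed at 51% of that stretch.

I return to C3-C4 and C1-C6 once more: once 74% of the stretch of the path in which the bonds change lies behind, the electronic energy at B3LYP-D3(BJ)/def2-SVP in the gas phase has come to 29.9 kcal/mol below the complex of the two partners; C3-C4 measures 1.87 Å (bond order 0.81), C1-C6 measures 1.92 Å (0.78).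

The path goes on beyond the point at 74% of that stretch: the energy there is still 48.7 kcal/mol above the minimum at the product end of the path. In the calculation, the step has a -78.6 kcal/mol reaction energy at B3LYP-D3(BJ)/def2-SVP in the gas phase, in electronic energy, between the minima at the two ends of the path.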